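When this substrate meets the cyclopentadiene, which bonds change, how long are the new ones at the transition state, and how high does the barrier lie?

Start with the groups around the reacting atoms, as drawn in `c1(OC)c(c(OC)cc(c1)/[CH:3]=[CH:5]/C(Oc1ccc(C(=O)C)cc1)=O)OC.[CH:6]1=[CH:2][CH:7]=[CH:4]C1>>c1c(ccc(c1)C(=O)C)OC(=O)[C@@H:5]1[C@@H:4]2C[C@@H:6]([CH:2]=[CH:7]2)[C@H:3]1c1cc(OC)c(c(c1)OC)OC`. In the substrate, C3 carries the trimethoxyphenyl ring and C5 carries the ester group, whose oxygen bears an acetylphenyl ring. C3 and C5 are joined by the double bond. The cyclopentadiene is a ring of five carbons. In it, C6-C2 and C7-C4 are the double bonds, linked through C2-C7, and a methylene carbon joins C4 and C6.

Now compare the two sides. C3-C6 forms and C5-C4 forms. C3-C5, C6-C2 and C7-C4 each drop to a single bond, and C2-C7 becomes double. Read left to right, the step is a Diels-Alder reaction.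

The forecaster had the drawings, the bonds that change, the method and what was asked, and no number. The forecaster reasoned that the cyclopentadiene would pay no penalty for its shape. It expected extra barrier from the substituent at C3. It reasoned that the double bond would lose its conjugation with the ester group and the ring. It thought the three methoxy groups would offset part of the activation by the ester. It judged that the acetylphenyl ester should help slightly.

On the new bonds, the forecaster reasoned that the ester group would favour early bonding at C3. It expected the aryl ring to favour early bonding at C5. It judged the ester the stronger influence and expected mild asynchronicity, with C3-C6 slightly shorter than C5-C4. The source of energies and geometries is OrbMol v2, which is a neural network potential. The potential imitates ωB97M-V with def2-TZVPD. A small network trained on similar steps at the potential's target DFT level corrected geometries and energies alike.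

Now the saddle point itself. The calculation has lengths of 2.15 Å for C3-C6 and 2.25 Å for C5-C4 in the transition structure. The forecast of 2.20 Å for C3-C6 is 0.05 Å longer than the calculated value. Turning to the other new bond, the guess of 2.27 Å for C5-C4 is 0.02 Å longer than the calculated value.

Charges and Wiberg bond orders come from GFN2-xTB. The two new bonds appear as C3-C6 with a bond order of 0.35 in the transition state and C5-C4 with a bond order of 0.29. The substrate's double bond appears as C3-C5 with a bond order of 1.41. Inside the ring, the computed structure shows C6-C2 with a bond order of 1.44, C2-C7 with a bond order of 1.41 and C7-C4 with a bond order of 1.47.

Which partner supplies the charge? The cyclopentadiene has given up electron density at the saddle point, and the substrate has taken up electron density at the saddle point.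

Now the height of the barrier. The measure is gas-phase electronic energy, from the separate molecules. For this step the calculation finds a 12.5 kcal/mol barrier. The blind guess of 15.0 kcal/mol for the barrier lies 2.5 kcal/mol over the calculated value. The barrier belongs to a single initial conformer.

For the step as a whole, the computed result is a -26.5 kcal/mol reaction energy, between the separate, relaxed molecules of the two sides. The carbonyl group on the alkene lies away from the diene (exo), and the other approach is not told here.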